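`C/[CH:7]=[N+:3](/C)[O-:1].O=C1OC[CH:2]=[CH:8]1>>C[C@H:7]1[N:3](C)[O:1][C@@H:8]2C(=O)OC[C@H:2]12`

`CC(=O)/[CH:7]=[N+:3](/C)[O-:1].O=C1OC[CH:2]=[CH:8]1>>CC(=O)[C@@H:7]1[N:3](C)[O:1][C@H:8]2C(=O)OC[C@@H:2]12`

Taken from left to right as drawn, each of the two reactions is a 1,3-dipolar cycloaddition of a nitrone to an alkene.

One swap separates the two drawings: the group on C7 is a methyl group in the methyl member and an acetyl group in the acetyl member. Left-hand side, for both members: two separate molecules. One is the nitrone, with C7 doubly bonded to N3 and N3 singly bonded to O1, a formal plus charge on N3 and a formal minus charge on O1. The other is the alkene, a five-membered lactone ring with its double bond at C2-C8; C8 is attached to the ring's carbonyl carbon, C2 to its methylene carbon. Right-hand side: one uncharged molecule, two five-membered rings fused along C2-C8. New bonds: C7-C2 and O1-C8, which close the ring C7, N3, O1, C8, C2. C7-N3 drops to a single bond, and C2-C8 drops to a single bond. The formal charges on N3 and O1 are gone. The changed group sits directly on C7, an atom whose bonds change, on both sides: at the end of the double bond on the left, on a ring carbon between N3 and C2 on the right. In the acetyl member, the group's carbonyl carbon is the atom bonded to C7.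

Both reaction energies are defined alike: the difference between the separate, relaxed molecules of the two sides, with the left-hand side subtracted; what is compared throughout is the electronic reaction energy in the gas phase; the structures of reactants and products were optimised once, at B3LYP-D3(BJ)/def2-SVP, and both levels use them; lower means further towards the negative; at 1.0 kcal/mol or less apart, two reaction energies are too close to call.

At B3LYP-D3(BJ)/def2-SVP the reaction energy of the methyl member is -22.3 kcal/mol and that of the acetyl member -21.8 kcal/mol; the two differ by 0.5 kcal/mol: too close to call.

At ωB97M-V/def2-TZVP, -25.1 kcal/mol is computed as the reaction energy of the methyl member, -27.0 kcal/mol as that of the acetyl member: the acetyl member is lower in reaction energy by 1.9 kcal/mol.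

On paper, the acetyl member's reaction forwards and the methyl member's backwards add up to an exchange, whose energy is the acetyl member's reaction energy less the methyl member's.

The methyl member's reaction energy shifts by -2.8 kcal/mol between B3LYP-D3(BJ)/def2-SVP and ωB97M-V/def2-TZVP; the acetyl member's shifts by -5.2 kcal/mol; that takes the difference from +0.5 kcal/mol to -1.9 kcal/mol: a change of 2.4 kcal/mol.

In this class, where 534 pairs of 643 reactions are counted, one reaction energy shifts by 3.7 kcal/mol and a pair's difference by 0.8 kcal/mol (median sizes); in eight pairs out of ten the difference changes by 1.6 kcal/mol at most; a lower member can be named at B3LYP-D3(BJ)/def2-SVP in 385 pairs: at ωB97M-V/def2-TZVP the same member is lower in 341, the other in 1, and the call is too close in 43; this pair was itself counted for the class.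

Given a further pair from this class, the difference at B3LYP-D3(BJ)/def2-SVP serves as the estimate at ωB97M-V/def2-TZVP, to within 1.6 kcal/mol eight times out of ten; the ranking is kept in 341 of 385 ranked pairs; for a single reaction energy the median shift is 3.7 kcal/mol: at least twice a difference's 0.8 kcal/mol; whether either level is right in itself, these counts do not say.

The rule, applied to this pair, misses by 2.4 kcal/mol, outside the 1.6 kcal/mol allowed; at B3LYP-D3(BJ)/def2-SVP no lower member can be named, while at ωB97M-V/def2-TZVP the acetyl member lies lower.

How often such an estimate holds was counted on some computed cases of the class; for further cases it may hold less often.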